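Let us put on the board what the forecaster could see, and what it could not. It had the two drawn molecules, the list of bonds that change, and the question; it had no energy, no length and no bond order from any calculation. The whole step is `C[CH3:6].[H]/N=[CH:4]\[CH:3]=O>>C[CH2:6][CH:3]=O.N=[CH2:4]`. To fix the names, partner A is `C[CH3:6]`, which bears H6 and C6, and partner B is `[H]/N=[CH:4]\[CH:3]=O`, which bears C3 and C4. From the drawing we read four changes. C6-H6 breaks and C3-C4 breaks. C6-C3 forms and H6-C4 forms. The four named atoms H6, C6, C3 and C4 close a ring of four atoms as the bonds are traded, and the formyl group on C3 ends up on the ethyl carbon while C4 leaves with its nitrogen and the hydrogen.

Now the reasoning from the structures alone. The forecaster pictured one motion in which two single bonds swap partners around that ring, with no fragment set free. The forecaster argued that four electrons moving around such a ring would meet an unfavourable phase relation, and that no metal and no atom with a lone pair would be at hand to relieve it. The forecaster judged that the formyl group and the imine nitrogen would offer no easy route for handing the hydrogen over, and that the hydrogen on the ethane side would be an ordinary one. On the barrier it therefore expected a very high value. The forecaster reasoned that the same kinds of bond stand on both sides of the arrow, so that the two sides should lie close in energy. From this it expected a saddle point in the middle of the path. The forecaster thought that the hydrogen would sit between its two carbons there, with the old bond to C6 stretched and the new bond to C4 still long.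

We turn to the calculation, and we begin with geometry. The hydrogen starts out with C6-H6 measuring 1.10 Å at the reactant end of the path. In the optimised saddle point we find C6-H6 measuring 1.47 Å at the transition state. The forecast of 1.45 Å for C6-H6 is 0.02 Å shorter than the calculated value and counts as a hit. On the other side of the hydrogen the same structure has H6-C4 measuring 1.51 Å. For this contact, the forecast of 1.40 Å for H6-C4 is 0.11 Å shorter than the calculated value and counts as a hit. The two carbon-carbon distances in the ring come out as C6-C3 measuring 1.89 Å and C3-C4 measuring 1.89 Å.

Lengths say where the atoms are; how far has the bonding itself moved? One convention before we go on: charges are IAO charges and bond orders are Wiberg bond orders in the IAO basis, at B3LYP-D3(BJ)/def2-SVP. Bond by bond, C6-H6 has made 76% of its change in bond order at the transition state, and H6-C4 has made 23% of its change in bond order. For the carbon pair, C6-C3 has made 49% of its change in bond order, and C3-C4 has made 53% of its change in bond order. Averaged over the ring, the four forming and breaking bonds have made 50% of their change in bond order on average. Where that leaves the saddle point on the path: the blind forecast that the transition state would be central holds: the transition state is central.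

What do the two molecules pay to reach this shape? Here we need energies, and we state once how we count them: energies are given in electronic energy at ωB97M-V/def2-TZVP//B3LYP-D3(BJ)/def2-SVP in the gas phase, unless something else is named, and a barrier is counted from the separated molecules. Splitting the climb into its parts, the 38.3 kcal/mol of electronic energy to distort partner A, the 42.6 kcal/mol of electronic energy to distort partner B and the electronic interaction energy of -5.1 kcal/mol between them add up to the barrier of 75.8 kcal/mol in electronic energy above the separated molecules at B3LYP-D3(BJ)/def2-SVP in the gas phase. The electrons move as well: partner A has given up 0.28 e of charge at the transition state.

That leaves the height itself, the question on which the forecaster committed to a single value. With the larger basis, a second functional yields a 76.7 kcal/mol barrier in electronic energy above the separated molecules at M06-2X/def2-TZVP//B3LYP-D3(BJ)/def2-SVP in the gas phase. Our reference method arrives at a 78.5 kcal/mol barrier in electronic energy above the separated molecules at ωB97M-V/def2-TZVP//B3LYP-D3(BJ)/def2-SVP in the gas phase. Set against this number, the blind forecast of 95.0 kcal/mol for the barrier in electronic energy above the separated molecules at ωB97M-V/def2-TZVP//B3LYP-D3(BJ)/def2-SVP in the gas phase lies 16.5 kcal/mol over the calculated value.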